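Bonds to make and bonds to break, read off `C/[CH:4]=[CH:5]/CC#N.Clc1ccc([C:1](=[O:8])[O:7][OH:9])cc1>>C[C@@H:4]1[C@@H:5](CC#N)[O:9]1.Clc1ccc([C:1]([OH:8])=[O:7])cc1`: I make C4-O9, C5-O9 and H9-O8, and I break O9-H9 and O9-O7. As drawn, from left to right, this step is an epoxidation of an alkene by a peracid (the Prilezhaev reaction).

I walk through the atoms. O9 is the outer oxygen of the peroxide chain, and it carries H9. O7 joins O9 to C1. C1 also bears O8 as its carbonyl oxygen, and it stands on the chlorinated benzene ring. C4 and C5 are the two alkene carbons. C4 bears the methyl group, and C5 bears the methylene that carries the cyano group. In the product, O9 is bonded to both alkene carbons, and C4, C5 and O9 make a three-membered ring. C4-C5 drops to a single bond. The former H9 now sits on O8. C1-O8 drops to a single bond, and O7-C1 rises to a double bond. That settles the bookkeeping.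

Now the energies. The saddle point and the minima on both sides were optimised at B3LYP-D3(BJ)/def2-SVP, and every other level here is a single point on those geometries. The setting, unless another is named: electronic energy, B3LYP-D3(BJ)/def2-SVP, the gas phase; a barrier is measured from the separated molecules. How high is this saddle point? How far does its barrier differ from one level to another?

I take the shifts one at a time. From B3LYP-D3(BJ)/def2-SVP to B3LYP/6-31G(d)//B3LYP-D3(BJ)/def2-SVP the barrier, counted from the separated molecules, rises by 2.3 kcal/mol; both barriers are in electronic energy in the gas phase. For the second single point, on the same basis set, from B3LYP-D3(BJ)/def2-SVP to B3LYP-D3(BJ)/6-31G(d)//B3LYP-D3(BJ)/def2-SVP the barrier, counted from the separated molecules, falls by 1.7 kcal/mol; both barriers are in electronic energy in the gas phase. And for the remaining single point, from B3LYP-D3(BJ)/def2-SVP to ωB97M-V/def2-TZVP//B3LYP-D3(BJ)/def2-SVP the barrier, counted from the separated molecules, rises by 11.1 kcal/mol; both barriers are in electronic energy in the gas phase.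

Now I want the heights themselves, starting from the geometry's own level. The saddle point carries a barrier of 11.5 kcal/mol in electronic energy above the separated molecules at B3LYP-D3(BJ)/def2-SVP in the gas phase. The first single point gives a barrier of 13.8 kcal/mol in electronic energy above the separated molecules at B3LYP/6-31G(d)//B3LYP-D3(BJ)/def2-SVP in the gas phase. The second shows a barrier of 9.8 kcal/mol in electronic energy above the separated molecules at B3LYP-D3(BJ)/6-31G(d)//B3LYP-D3(BJ)/def2-SVP in the gas phase. The remaining one brings a barrier of 22.6 kcal/mol in electronic energy above the separated molecules at ωB97M-V/def2-TZVP//B3LYP-D3(BJ)/def2-SVP in the gas phase.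

One question is left. How much energy separates the two sides of the drawn equation? I take the levels in the same order. The geometry's own level yields a reaction energy in electronic energy between the separate, relaxed molecules of the two sides at B3LYP-D3(BJ)/def2-SVP in the gas phase that comes to -50.5 kcal/mol. The first single point gives a reaction energy in electronic energy between the separate, relaxed molecules of the two sides at B3LYP/6-31G(d)//B3LYP-D3(BJ)/def2-SVP in the gas phase that comes to -49.2 kcal/mol. The second shows a reaction energy in electronic energy between the separate, relaxed molecules of the two sides at B3LYP-D3(BJ)/6-31G(d)//B3LYP-D3(BJ)/def2-SVP in the gas phase that comes to -48.8 kcal/mol. The remaining one brings a reaction energy in electronic energy between the separate, relaxed molecules of the two sides at ωB97M-V/def2-TZVP//B3LYP-D3(BJ)/def2-SVP in the gas phase that comes to -52.2 kcal/mol.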